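What happens to each atom when these two molecules react, and which groups sit where?

Start with the groups on and next to the reacting atoms, read straight from the drawing: `Fc1ccccc1[C:7]#[N+:5][S-:3].c1cc([C:6]#[CH:8])co1>>Fc1ccccc1-[c:7]1[n:5][s:3][cH:8][c:6]1-c1ccoc1`. As drawn, from left to right, this step is a 1,3-dipolar cycloaddition of a nitrile sulfide to an alkyne.

The molecule on the left, `Fc1ccccc1[C:7]#[N+:5][S-:3]`, is the nitrile sulfide. Its three reacting atoms run C7, N5, S3 in a line of bonds: a triple bond joins C7 to N5, N5 carries a formal plus charge, and S3, at the end, carries a formal minus charge. C7 bears a benzene ring, and a fluorine stands on the ring carbon next to the one bonded to C7. The partner, `c1cc([C:6]#[CH:8])co1`, is the alkyne. A triple bond joins C6 to C8. C8 is the end of the alkyne and carries its one hydrogen, while C6 is bonded to a furan ring, at a ring carbon that has no bond to the ring oxygen.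

The product, `Fc1ccccc1-[c:7]1[n:5][s:3][cH:8][c:6]1-c1ccoc1`, holds a new five-membered ring with one sulfur, one nitrogen and three carbons. Two bonds form: C7-C6 joins the carbon bearing the benzene ring to the carbon bearing the furan ring, and S3-C8 joins the sulfur to the alkyne's end. Read round the new ring, the atoms stand as C7, N5, S3, C8, C6. C7-N5 and C6-C8, both triple on the left, are bonds of that ring on the right. No bond present on the left is gone. The product is drawn neutral, with no formal charge on N5 or S3.

One set of geometries, optimised at B3LYP-D3(BJ)/def2-SVP, serves both levels; the comparison is of electronic energies in the gas phase; by reaction energy is meant the difference between the separate, relaxed molecules of the two sides. This step's reaction energy reads -78.7 kcal/mol at M06-2X/def2-TZVP and -86.2 kcal/mol at ωB97M-V/def2-TZVP; that is a shift of -7.5 kcal/mol. Over 396 counted steps of this class, the median shift is -6.8 kcal/mol, with eight of ten between -7.8 kcal/mol and -5.9 kcal/mol; this step, one of those counted, lies inside that span. For a further step in this class, the class's rule gives its reaction energy at ωB97M-V/def2-TZVP as the one at M06-2X/def2-TZVP less 6.8 kcal/mol; the margin is 1.0 kcal/mol (how far the span above reaches from its median); it is the shift's spread that the margin measures: how near either level comes to the true value is another matter. This step by the rule: -78.7 kcal/mol less 6.8 kcal/mol comes to -85.5 kcal/mol; the value computed at ωB97M-V/def2-TZVP is -86.2 kcal/mol; 0.7 kcal/mol apart, inside the margin.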